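`CC[N+:4](=[CH2:5])[O-:1].N#CC[CH:3]=[CH2:8]>>CC[N:4]1[CH2:5][C@@H:3](CC#N)[CH2:8][O:1]1`

`COC(=O)C[N+:4](=[CH2:5])[O-:1].N#CC[CH:3]=[CH2:8]>>COC(=O)C[N:4]1[CH2:5][C@@H:3](CC#N)[CH2:8][O:1]1`

The two reactions drawn here belong to one class: read from left to right, each is a 1,3-dipolar cycloaddition of a nitrone to an alkene.

What stays the same in the ethyl member and the (methoxycarbonyl)methyl member: the alkene partner and the reacting core of the nitrone. The alkene carries a cyanomethyl group on C3, and C8 is its bare methylene end. Each nitrone has O1 on N4, with a formal negative charge on O1 and a formal positive charge on N4, and C5 is a methylene carbon double-bonded to N4. In both reactions two bonds form: C5-C3 and O1-C8. C5-N4 drops to a single bond and C3-C8 drops to a single bond. No atom-to-atom connection breaks. The one group that is changed is the substituent on N4: the ethyl member has an ethyl group there, and the (methoxycarbonyl)methyl member has a methylene joined to a methyl ester. This group sits directly on N4, the middle atom of the nitrone, where no new bond forms. N4 is next to C5 and O1, the two nitrone atoms that take the new bonds. The products are saturated rings of five atoms, running N4, C5, C3, C8, O1 and back to N4. C3 bears the cyanomethyl group and is a stereocentre as drawn, and each product carries its member's group on N4.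

Electronic energy and the level B3LYP-D3(BJ)/def2-SVP apply to every barrier here; the two barriers have the same kind of zero: the separated molecules; no lower barrier is named where the two lie within 1.0 kcal/mol; the geometries come from the gas phase for both media.

In the gas phase the calculation gives 8.3 kcal/mol for the ethyl member and 5.6 kcal/mol for the (methoxycarbonyl)methyl member: the (methoxycarbonyl)methyl member has the lower barrier, by 2.7 kcal/mol.

For the ethyl member the barrier in a conductor-like polarizable continuum model of toluene is 9.9 kcal/mol, for the (methoxycarbonyl)methyl member it is 7.6 kcal/mol, a gap of 2.3 kcal/mol with the (methoxycarbonyl)methyl member as the lower.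

The ethyl member's barrier moves by +1.6 kcal/mol from the gas phase to the conductor-like model of toluene, the (methoxycarbonyl)methyl member's by +2.0 kcal/mol; the gap, the (methoxycarbonyl)methyl member's barrier less the ethyl member's, goes from -2.7 kcal/mol to -2.3 kcal/mol: a move of 0.4 kcal/mol.

Taking the counted pairs of the class together, 161 pairs of 208 reactions, a gap moves by 0.2 kcal/mol in the median where a barrier moves by 1.5 kcal/mol (sizes alone), and by 0.5 kcal/mol or less in eight pairs of ten; the order that is called in the gas phase, in 97 pairs, stands in the conductor-like model of toluene in 87, is turned round in none and is too close to call in 10; this pair is among those counted.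

Where a further pair of the class comes in, the gap in the conductor-like model of toluene is usually found within 0.5 kcal/mol of the gap in the gas phase; against a gap's 0.2 kcal/mol, a barrier's own median move is 1.5 kcal/mol: twice as much or more; these numbers are on the change of medium alone, not on how true the continuum model is.

The gap of this pair moves by 0.4 kcal/mol, which lies within the 0.5 kcal/mol that covers eight cases of ten; the (methoxycarbonyl)methyl member has the lower barrier in the gas phase and in the conductor-like model of toluene alike: the order holds.

How often such an estimate holds was counted on some computed cases of the class; for further cases it may hold less often.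

The members are compared by their exo transition states, and the endo ones are left out.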